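`O=C([CH2:6][N:2]1[CH2:7][CH2:3][N:1](S(=O)(=O)c2ccccc2)[CH2:5][CH2:4]1)Nc1ccccc1`

Start with the rings. You have a piperazine in the middle, and a phenyl ring out on each side of it, each joined through its own chain and sharing no atom with the centre. N1 carries a sulfonyl group, and the sulfur of that group leads directly to the first phenyl ring. N2 carries C6, a methylene carbon, which leads to an amide carbonyl, and the amide nitrogen holds the second phenyl ring. Here is the whole molecule: `O=C([CH2:6][N:2]1[CH2:7][CH2:3][N:1](S(=O)(=O)c2ccccc2)[CH2:5][CH2:4]1)Nc1ccccc1`

The energies and coordinates are those of a neural network potential, OrbMol v2.

What moves here? Look at the ring atoms C7-C3-N1-C5-C4-N2, which fold together while both side chains simply travel along.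

No bond forms or breaks: this is a piperazine ring leaving its chair.

Place the neighbours in your mind. C3 and C5 flank N1, and C4 and C7 flank N2, with the two nitrogens facing each other across the ring. The sulfonyl group sits on N1 at one end, and the amide arm sits on N2 at the other.

The drawing leaves several things open. Which way does the arm point at the start? In the chair, C6 on N2 is axial. Whether this chair is the lower of the two was not computed. What shape does the ring pass into? From the chair the ring goes over to a boat-like form. What happens at N1, the atom bearing the sulfonyl group? In the chair the total of the bond angles around N1 is about 345°, at the saddle point 358°, in the boat-like form about 355°. And at N2, the atom bearing the arm? The total of the bond angles around N2 goes from about 335° in the chair to 336° in the transition structure and to about 340° in the boat-like form.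

Now turn to the energies, and fix your zero first.

Counting starts at the starting minimum, with gas-phase electronic energy, save where noted.

The ring makes a climb of 7.4 kcal/mol in electronic energy to the saddle point, and the thermal accounting gives 7.8 kcal/mol as the free energy of activation at 298 K (Grimme's treatment of low modes).

The path was followed from a single starting conformer.

Counted from the start, the final form is 4.1 kcal/mol higher in electronic energy. The free energy of the step at 298 K comes to 4.6 kcal/mol. The boat-like form then faces a return barrier of 3.3 kcal/mol in electronic energy.

Where do these energies get their footing?

The potential stands in for ωB97M-V/def2-TZVPD.

And where does the ring go after this step?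

The step ends short of the inverted chair, which was not computed.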